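The bonds to be made in `[CH:3]#[N+:4][CH2-:6].c1cncc(C[C:8]#[CH:5])c1>>c1cncc(C[C:8]2=[CH:5][CH:3]=[N:4][CH2:6]2)c1` are C3-C5 and C6-C8, and none has to be broken. The step drawn here, read from left to right, is a 1,3-dipolar cycloaddition of a nitrile ylide to an alkyne. The ylide `[CH:3]#[N+:4][CH2-:6]` is a chain of three heavy atoms: C3 carries one hydrogen and a triple link to the positively charged N4, and N4 is singly bonded to C6, a methylene end with the formal negative charge. The alkyne `[CH:5]#[C:8]Cc1cccnc1` is terminal. Its C5 carries one hydrogen, and its C8 carries a methylene group that leads to a pyridine ring, at the ring carbon meta to the ring nitrogen. The product `[CH:3]1=[N:4][CH2:6][C:8](Cc2cccnc2)=[CH:5]1` is uncharged and holds a new five-membered ring of C3, N4, C6, C8 and C5. In that ring, C5-C8, a triple bond in the alkyne, is a double bond, and a second double bond joins C3 to N4. C3 and C5 each bear one hydrogen, C6 bears two, and C8 bears the pyridine-carrying methylene group. Barriers from the separated molecules, in electronic energy, in the gas phase, on geometries optimised at B3LYP-D3(BJ)/def2-SVP. The barrier of this step: 5.6 kcal/mol at B3LYP-D3(BJ)/def2-SVP; 7.3 kcal/mol at B3LYP-D3(BJ)/def2-TZVP; the move, +1.7 kcal/mol. In its class 415 steps are computed alike, median move +1.6 kcal/mol; the middle eight tenths reach from +1.3 kcal/mol to +2.2 kcal/mol: this step lies inside that span. The class's median added to the barrier at B3LYP-D3(BJ)/def2-SVP estimates the barrier at B3LYP-D3(BJ)/def2-TZVP for a next step computed alike, 0.6 kcal/mol being the allowance: the sum lay that near in eight of ten or more of the steps counted. The bare distance between this step's two barriers is 1.7 kcal/mol; the class's median added gives a sum of 7.2 kcal/mol, 0.1 kcal/mol away: within the allowance. This step is itself among the 415 steps counted.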